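`C=C(O)[C:6]1=[CH:2][CH:5](N)[CH2:3]1`

One bond has to break, C5-C3, and three others change their order. In `C=C(O)[C:6]1=[CH:2][CH:5](N)[CH2:3]1` the atoms C6, C2, C5 and C3 make up a four-membered ring that holds one double bond, C6-C2; the amino group stands on C5 and the enol group on C6. When C5-C3 breaks the ring opens. C5-C2 rises to a double bond, C6-C2 drops to a single bond, and C3-C6 rises to a double bond. What is left is the open chain `C=C(O)[C:6](/[CH:2]=[CH:5]/N)=[CH2:3]`, in which C3 is a methylene end. At the transition state the reacting atoms form a ring of four atoms.

How high is the barrier, and what does it come to in time? As for the convention, barriers are counted from the minimum at the reactant end of the path; unless something else is named they are given in free energy (low modes after Grimme, 1 M), in the gas phase, at ωB97M-V/def2-TZVP//B3LYP-D3(BJ)/def2-SVP. The ring opening is computed to have a 23.6 kcal/mol barrier in free energy (low modes after Grimme, 1 M) above the minimum at the reactant end of the path at ωB97M-V/def2-TZVP//B3LYP-D3(BJ)/def2-SVP in the gas phase.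

Two quantities translate such a number. The rate constant is what transition state theory gives for the barrier at one stated temperature, for the gas phase. The half-life is the time after which half of the starting molecules are left at that rate constant.

Transition state theory leads to an Eyring rate constant of 3.1 x 10^-5 s-1 at 298.15 K (25 °C), from the free energy (low modes after Grimme, 1 M) barrier carried to that temperature. With it comes a half-life of 6.2 h at 298.15 K (25 °C), from the free energy (low modes after Grimme, 1 M) barrier carried to that temperature. Such a time is measured in hours, within a working day. At the other temperature the same treatment gives an Eyring rate constant of 1.8 x 10^-2 s-1 at 353 K (80 °C), from the free energy (low modes after Grimme, 1 M) barrier carried to that temperature. This rate constant yields a half-life of 39.5 s at 353 K (80 °C), from the free energy (low modes after Grimme, 1 M) barrier carried to that temperature. That is a matter of seconds. All four values are estimates. None of these times is sharper than the barrier behind it, and a barrier at this level may be off by 3 to 5 kcal/mol, which at room temperature is a factor of about 160 to 4,600 in rate.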